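The reactant is `[H]/N=[CH:9]\[O:4][C:1](/C=N/[H])=[N:2]/[H]` and the product is `[H]/N=[CH:9]\[NH:2][C:1](/C=N/[H])=[O:4]`. In the reactant, O4 is the bridge between two carbons. One of them, C9, carries a hydrogen and a double bond to an imine nitrogen. The other, C1, carries a side chain of one carbon that is itself doubly bonded to a nitrogen, and C1 is also doubly bonded to N2, which bears a hydrogen.

In the product, C9 has left the oxygen and sits on N2. So C9-N2 forms and C9-O4 breaks. As drawn, C1-O4 rises to a double bond, and C1-N2 drops to a single bond. The imine group on C9 and the side chain on C1 are drawn the same on both sides.

The four reacting atoms are C9, O4, C1 and N2. O4 and N2 both hang on C1, and C9 passes from one to the other, so the reacting atoms close a ring of four atoms at the transition state.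

Several things are open. How high is the barrier for such a shift? Where on the path does the transition state lie? Does the path run through in one go, or does it pause? How do the old bond at C9 and the new one stand against each other at the top?

Two conventions come ahead of the numbers. For the energies, unless something else is named, an energy here is an electronic energy at B3LYP-D3(BJ)/def2-SVP in the gas phase, and a barrier is counted from the minimum at the reactant end of the path. For the bonds, the bond orders are of Wiberg's kind, in the IAO basis and the charges are IAO charges.

What do the two bonds at C9 look like on the way up? The thing to watch is the distance from C9 to each of its two partners, and the calculation gives this: 26% into the stretch of the path in which the bonds change, the electronic energy at B3LYP-D3(BJ)/def2-SVP in the gas phase stands at 28.5 kcal/mol above the minimum at the reactant end of the path; C9-N2 is 2.09 Å long (bond order 0.19), C9-O4 is 1.67 Å long (0.67).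

Where is the top? In the calculation, the transition state comes at 39% of the stretch of the path in which the bonds change. Judged by how far the bond changes have come, the transition state is central.

Which of the two bonds at C9 has come further there? According to the calculation, C9-O4 is further along than C9-N2 at the transition state. The midpoints of the two bonds can be located as well: C9-O4 is half changed at 36% of the stretch of the path in which the bonds change, and C9-N2 is half changed at 45% of that stretch.

Does the molecule rest anywhere between the two ends? The calculation finds that the path runs in one stage.

What remains of the link to oxygen on the product side? Again the two distances at C9 are the thing to look at, and the calculation gives them: 75% into the stretch of the path in which the bonds change, the electronic energy at B3LYP-D3(BJ)/def2-SVP in the gas phase stands at 4.6 kcal/mol above the minimum at the reactant end of the path; C9-N2 is 1.48 Å long (bond order 0.93), C9-O4 is 2.29 Å long (0.04).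

How high, then, is the top of the path? The calculation gives a barrier of 35.3 kcal/mol in electronic energy above the minimum at the reactant end of the path at B3LYP-D3(BJ)/def2-SVP in the gas phase. On the same geometries, a second calculation gives a barrier of 36.2 kcal/mol in electronic energy above the minimum at the reactant end of the path at ωB97M-V/def2-TZVP//B3LYP-D3(BJ)/def2-SVP in the gas phase.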